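`[H]/N=[CH:3]/[N:6](N)N[C:4](O)=[O:8]`

The bonds to make and break run between the labelled atoms C3, C4, N6 and O8 of `[H]/N=[CH:3]/[N:6](N)N[C:4](O)=[O:8]>>[H]/N=[CH:3]/[O:8][C:4]1(O)N[N:6]1N`. What changes in this step is this: a carbon-nitrogen bond forms, a carbon-oxygen bond forms, a carbon-nitrogen bond breaks and a carbon-oxygen double bond becomes a single bond; the class of this step holds steps that start from one molecule, taken from two public data sets and computed anew, that share one pattern of such changes with it. Of a structure only the changing bonds, and which of them have an atom in common, decide on membership; 9 non-hydrogen atoms is the largest member's size. The reactant is an open chain of three nitrogens. N6 stands in the middle of that chain and has three neighbours: an amino nitrogen, the imine carbon C3, and a nitrogen bearing one hydrogen that links it to C4. C3 bears one hydrogen and a double bond to an imine nitrogen with a hydrogen of its own. C4 is the carbon of a carbamic acid group, with a hydroxyl group and the double bond to O8. In the step, N6-C3 breaks and C3-O8 forms. N6-C4 is the other new bond, and C4-O8 drops to a single bond. At the saddle point the reacting atoms C3, N6, C4 and O8 form a ring of four atoms. New in the product is a ring of three atoms, made of C4, N6 and the nitrogen between them. C4 now has four single bonds, to the hydroxyl group, to O8 and to both ring nitrogens, and O8 links it to C3. In this class one molecule passes through the saddle point; level, geometries and harmonic frequencies: B3LYP-D3(BJ)/def2-SVP, gas phase; both barriers count from the minimum at the reactant end of the path. No vibration is ever at rest; what all of them keep at absolute zero is the zero-point energy, and its change enters the barrier. This step's barrier goes from 97.8 kcal/mol in electronic energy to 95.1 kcal/mol with zero-point energy: by -2.7 kcal/mol. The class is counted over 104 steps: their median correction is -1.8 kcal/mol, and four in five of them fall between -3.2 kcal/mol and -0.8 kcal/mol; the step told here lies inside that range. With only the electronic barrier of a further step in hand: take off 1.8 kcal/mol, keep 1.4 kcal/mol as margin; at least four of five counted steps lay inside. 97.8 kcal/mol less 1.8 kcal/mol leaves 96.0 kcal/mol; computed: 95.1 kcal/mol; the gap, 0.9 kcal/mol, lies inside the margin.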